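On the left of `CO[B:1](OC)[CH2:8]/[CH:3]=[CH:2]/Cl.FC(F)[CH:4]=[O:7]>>CO[B:1](OC)[O:7][C@H:4](C(F)F)[C@@H:2](Cl)[CH:3]=[CH2:8]`, B1 carries two methoxy groups and the methylene carbon C8, and C8 is bonded to C3 of an alkene whose other end, C2, bears a chlorine and a hydrogen. In the partner, the aldehyde carbon C4 bears a hydrogen and a difluoromethyl group, and O7 is double-bonded to it. As drawn, from left to right, this step is an allylboration of an aldehyde. Now the bond changes, read straight off the labels. C2-C4 forms, joining the chlorine-bearing carbon to the aldehyde carbon. B1-O7 forms, and C8-B1 breaks, leaving boron on the aldehyde oxygen. C3-C8 rises to a double bond, C2-C3 drops to a single bond, and O7-C4 drops to a single bond. At the saddle point the reacting atoms form a ring of six atoms, a boat. New in the product: a terminal alkene, neighbouring stereocentres at C2 and C4, the first with its chlorine and the second with its oxygen and difluoromethyl group, and a boron bearing three oxygens. Geometries from B3LYP-D3(BJ)/def2-SVP; on them electronic energies in the gas phase, barriers from the separated molecules. This step's barrier is 14.3 kcal/mol at B3LYP/def2-SVP and 4.9 kcal/mol at B3LYP-D3(BJ)/def2-SVP: it moves by -9.4 kcal/mol. Of its class 56 steps are computed alike: for them that move has a median of -9.2 kcal/mol, and eight of ten lie between -10.1 kcal/mol and -7.9 kcal/mol: this step lies inside that span. Take the barrier at B3LYP/def2-SVP of a next step computed alike and add the median of its class; the barrier at B3LYP-D3(BJ)/def2-SVP should lie within 1.3 kcal/mol of that: in the class itself that held for eight of ten or more of the steps. This step's own two misses: 9.4 kcal/mol with nothing added, 0.2 kcal/mol with the median added (5.1 kcal/mol against 4.9 kcal/mol); the second is within the allowance. This step belongs to the 56 steps counted. B3LYP-D3(BJ)/def2-SVP puts this step's barrier too low: on the same geometries ωB97M-V/def2-TZVP gives 12.9 kcal/mol.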